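`CCC/C(C)=[C:1]1\[CH2:2][C:4](=O)[O:9]1`

Bonds to break: C2-C1 and C4-O9, in `CCC/C(C)=[C:1]1\[CH2:2][C:4](=O)[O:9]1>>CCCC(C)=[C:1]=[O:9].O=[C:4]=[CH2:2]`. The step drawn here, read from left to right, is a [2+2] cycloreversion of a 4-alkylidene beta-lactone to two ketenes. Nothing forms between atoms that are unbonded on the left. The reactant `CCC/C(C)=[C:1]1\[CH2:2][C:4](=O)[O:9]1` has a four-membered ring of C1, C2, C4 and O9. C1 is the ring carbon bonded to O9 and C2, and its third link is a double bond out of the ring to a carbon carrying a methyl group and a propyl group. C2 is a methylene carbon between C1 and C4. C4 is the carbonyl carbon of the ring, with its own oxygen outside the ring and a single bond to O9. O9 has two ring bonds here. On the right, `CCCC(C)=[C:1]=[O:9]` is the ketene that holds C1 and O9: O9-C1 rises to a double bond, and C1 is the central carbon of the chain, double-bonded on its other side to the carbon with the methyl and propyl groups. O9 ends up bonded to C1 alone. The other product, `[CH2:2]=[C:4]=O`, is the ketene that holds C2 and C4: C2-C4 rises to a double bond, C4 is its central carbon, double-bonded to the carbonyl oxygen as well, and C2 is its methylene end. Electronic energies in the gas phase are used throughout; one set of geometries, optimised at B3LYP-D3(BJ)/def2-SVP, serves both levels; reaction energies are differences between the separate, relaxed molecules of the two sides. At B3LYP/def2-SVP this step's reaction energy is 27.4 kcal/mol; at B3LYP-D3(BJ)/def2-SVP it is 31.3 kcal/mol; that is a shift of +3.9 kcal/mol. Over 54 counted steps of this class, shifts run from +3.2 kcal/mol to +5.5 kcal/mol in eight cases of ten, with a median of +3.9 kcal/mol; among those counted, this step lies inside that span. Given a further step of the class, the reaction energy at B3LYP-D3(BJ)/def2-SVP is estimated as the one at B3LYP/def2-SVP plus 3.9 kcal/mol; 1.6 kcal/mol is the margin, that span's farthest reach from its median; what the margin covers is the shift's spread among the counted steps, not the error of either level. On this step 27.4 kcal/mol plus 3.9 kcal/mol gives 31.3 kcal/mol, which is the value computed at B3LYP-D3(BJ)/def2-SVP to the tenth.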